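Look at the two molecules on the board: `C[C:4]#[N+:6][CH2-:9]` and `c1csc([C:3]#[CH:5])c1`. Both paths start from this same pair, and they part only in which atom meets which. In the first molecule, C9 is the methylene end and C4 is the carbon that carries the methyl group, with N6 between them. In the second, a triple bond joins C3, which carries the thiophene ring, to C5, which carries a hydrogen. What can happen? C4 and C9 each need a new partner among C3 and C5, and there are two ways to pair them.

Here is one: `C[C:4]#[N+:6][CH2-:9].c1csc([C:3]#[CH:5])c1>>C[C:4]1=[N:6][CH2:9][C:3](c2cccs2)=[CH:5]1`. On this substituted carbon at unsubstituted carbon path, C4-C5 forms and C9-C3 forms, and you arrive at `CC1=NCC(c2cccs2)=C1`. Here is the other: `C[C:4]#[N+:6][CH2-:9].c1csc([C:3]#[CH:5])c1>>C[C:4]1=[N:6][CH2:9][CH:5]=[C:3]1c1cccs1`. On this substituted carbon at substituted carbon path, C4-C3 forms and C9-C5 forms, and you arrive at `CC1=NCC=C1c1cccs1`. Each product holds a new five-membered ring with one nitrogen. Where do the two products differ? In the product of the substituted carbon at unsubstituted carbon path, the thiophene ring stands on the ring carbon bonded to the methylene carbon; in the other product, it stands on the ring carbon bonded to the carbon with the methyl group.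

That leaves three questions for you. How close has each new pair of carbons come at its transition state? How high is each barrier, counted from one common zero? And do the two transition states differ in where the charge sits?

A word on convention for what comes: the bond orders are of Wiberg's kind, in the IAO basis and the charges are IAO charges, at B3LYP-D3(BJ)/def2-SVP. Take the substituted carbon at unsubstituted carbon path to its saddle point, where two gaps are closing. Which one is the tighter? C4-C5 at the transition state of the substituted carbon at unsubstituted carbon path, 2.35 Å, is shorter than C9-C3, 2.66 Å. Now do the same for the rival path. Which gap is the tighter here? C4-C3 at the transition state of the substituted carbon at substituted carbon path, 2.51 Å, is longer than C9-C5, 2.47 Å.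

Now you need energies, and one convention covers them: unless something else is named, barriers are counted from the separated molecules and given in electronic energy, in the gas phase, at ωB97M-V/def2-TZVP//B3LYP-D3(BJ)/def2-SVP. How high does each path go? In the calculation, the barrier in electronic energy above the separated molecules at ωB97M-V/def2-TZVP//B3LYP-D3(BJ)/def2-SVP in the gas phase on the substituted carbon at unsubstituted carbon path, 8.2 kcal/mol, and that on the substituted carbon at substituted carbon path, 7.3 kcal/mol, are about the same. Put as a single gap, the barrier in electronic energy above the separated molecules at ωB97M-V/def2-TZVP//B3LYP-D3(BJ)/def2-SVP in the gas phase of the substituted carbon at substituted carbon path and that of the substituted carbon at unsubstituted carbon path lie 0.9 kcal/mol apart, which counts as about the same. What verdict do these barriers give you? The substituted carbon at substituted carbon path and the substituted carbon at unsubstituted carbon path lie too close to name a winner.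

What about the two transition states themselves? The transition state is early in both paths. Next, the charges, one atom at a time. Start with the carbon that carries the methyl group: the charge on C4 at the transition state of the substituted carbon at unsubstituted carbon path, 0.06 e, and that at the transition state of the substituted carbon at substituted carbon path, 0.07 e, are about the same. Move to the methylene end: the charge on C9 at the transition state of the substituted carbon at unsubstituted carbon path, -0.24 e, is more positive than that at the transition state of the substituted carbon at substituted carbon path, -0.27 e. The two carbons of the old triple bond carry -0.21 e on C5 at the transition state of the substituted carbon at unsubstituted carbon path and -0.08 e on C3. Their partners on the rival path carry -0.23 e on C5 at the transition state of the substituted carbon at substituted carbon path and -0.06 e on C3.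

And the products themselves? For these, the reaction energy in electronic energy between the separate, relaxed molecules of the two sides at ωB97M-V/def2-TZVP//B3LYP-D3(BJ)/def2-SVP in the gas phase on the substituted carbon at unsubstituted carbon path, -98.8 kcal/mol, is lower than that on the substituted carbon at substituted carbon path, -96.9 kcal/mol. Now set a second pair of barriers beside the first: the barrier in electronic energy above the separated molecules at B3LYP-D3(BJ)/def2-SVP in the gas phase on the substituted carbon at unsubstituted carbon path, 4.7 kcal/mol, and that on the substituted carbon at substituted carbon path, 4.1 kcal/mol, are about the same.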